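The azide `N#CC[N:6]=[N+:3]=[N-:1]` carries a cyanomethyl group on N6, the nitrogen at one end of its chain; N3 stands in the middle, and N1, the terminal nitrogen, bears no substituent. The alkene `[CH2:7]=[C:2](C)CC` has an ethyl and a methyl group on C2, while C7 is a bare methylene end. Each molecule offers two reacting atoms, and these can meet in two ways. On either path the reacting atoms form a ring of five atoms, with N3 between N1 and N6.

On the substituted carbon at terminal nitrogen path, N1-C2 and N6-C7 form, giving `CC[C@@:2]1(C)[CH2:7][N:6](CC#N)[N:3]=[N:1]1`. In this ring the quaternary carbon C2 is bonded to the unsubstituted N1, and N6, with its cyanomethyl group, is bonded to the methylene carbon C7. On the substituted carbon at substituted nitrogen path, N6-C2 and N1-C7 form, giving `CC[C@:2]1(C)[CH2:7][N:1]=[N:3][N:6]1CC#N`. Here C2 and N6 are direct neighbours in the ring, and N1 is bonded to C7. Each path makes two new bonds. On each path N6-N3 drops to a single bond, and so does C2-C7.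

From the structures one would expect the cyano group to make the azide the electrophilic partner. The forecaster reasoned that N1 would be the more electrophilic end of the azide. It thought that C7 would carry the largest occupied-orbital amplitude of the alkene, and that the main bonding contact at the transition state would be N1 reaching toward C7. The forecaster argued that N6-C2 would then form later and longer. The forecaster pictured positive character on C2 as stabilized by its two alkyl groups and by the lone pair on N6. Adding N1 to C2 was thought to put positive character on the bare C7 with nothing to stabilize it. The forecaster expected that the substituted carbon at substituted nitrogen path would have the lower barrier.

Now the barriers. What follows is electronic energy at ωB97M-V/def2-TZVP on geometries from B3LYP-D3(BJ)/def2-SVP in the gas phase wherever nothing else is named, with each barrier counted from the separated molecules. The blind forecast that the substituted carbon at substituted nitrogen path would have the lower barrier does not hold: the barrier in electronic energy above the separated molecules at ωB97M-V/def2-TZVP//B3LYP-D3(BJ)/def2-SVP in the gas phase on the substituted carbon at terminal nitrogen path, 19.3 kcal/mol, and that on the substituted carbon at substituted nitrogen path, 18.6 kcal/mol, are about the same.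

The bonds at each transition state come next. By bond order is meant the Wiberg bond order in the IAO basis, by charge the IAO charge, at B3LYP-D3(BJ)/def2-SVP. N6-C7 has made 32% of its change in bond order at the transition state of the substituted carbon at terminal nitrogen path, and N1-C2 has made 33% of its change in bond order. Turning to the rival pairing of atoms, N6-C2 has made 28% of its change in bond order at the transition state of the substituted carbon at substituted nitrogen path, and N1-C7 has made 38% of its change in bond order. As for where the saddle points lie along the reaction coordinate, the transition state is early in both paths.

What remains of the energy question is the gap between the two barriers. The barrier in electronic energy above the separated molecules at ωB97M-V/def2-TZVP//B3LYP-D3(BJ)/def2-SVP in the gas phase of the substituted carbon at substituted nitrogen path and that of the substituted carbon at terminal nitrogen path lie 0.7 kcal/mol apart, which counts as about the same. The substituted carbon at substituted nitrogen path and the substituted carbon at terminal nitrogen path lie too close to name a winner.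

The charges at the two saddle points are the next question. At the substituted nitrogen, the charge on N6 at the transition state of the substituted carbon at terminal nitrogen path, -0.22 e, is more positive than that at the transition state of the substituted carbon at substituted nitrogen path, -0.25 e. At the terminal nitrogen, the charge on N1 at the transition state of the substituted carbon at terminal nitrogen path, -0.15 e, and that at the transition state of the substituted carbon at substituted nitrogen path, -0.14 e, are about the same. The alkene carbons come next, with C7 with a charge of -0.26 e at the transition state of the substituted carbon at terminal nitrogen path beside C2 with a charge of 0.03 e. On the rival path the two carbons appear as C2 with a charge of 0.09 e at the transition state of the substituted carbon at substituted nitrogen path and C7 with a charge of -0.30 e.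

The two ring products differ in the neighbour of C2, which is N1 in one ring and N6 in the other. For these products, the reaction energy in electronic energy between the separate, relaxed molecules of the two sides at ωB97M-V/def2-TZVP//B3LYP-D3(BJ)/def2-SVP in the gas phase on the substituted carbon at substituted nitrogen path, -33.3 kcal/mol, is higher than that on the substituted carbon at terminal nitrogen path, -35.6 kcal/mol. A second look at the two barriers comes from the method of the geometries, where the barrier in electronic energy above the separated molecules at B3LYP-D3(BJ)/def2-SVP in the gas phase on the substituted carbon at terminal nitrogen path, 13.0 kcal/mol, is higher than that on the substituted carbon at substituted nitrogen path, 11.9 kcal/mol.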